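`C[C:5]#[N+:4][CH2-:1].C[C:7]#[C:8]c1ccoc1`

Look first at what sits on the reacting atoms. In the dipole, C5 carries a methyl group and is triple-bonded to N4, and N4 is joined to C1, a bare methylene end with the formal negative charge. In the alkyne, C7 carries a methyl group and C8 carries a furan ring. Here is the reaction as drawn: `C[C:5]#[N+:4][CH2-:1].C[C:7]#[C:8]c1ccoc1>>C[C:5]1=[N:4][CH2:1][C:7](C)=[C:8]1c1ccoc1`.

As drawn, from left to right, this step is a 1,3-dipolar cycloaddition of a nitrile ylide to an alkyne.

Which new bonds must appear? C5-C8 forms and C1-C7 forms. The product holds a five-membered ring.

How high should the climb be? The forecaster reasoned that nitrile ylides rank among the most reactive dipoles, and it thought that alkynes would pay a small penalty on bending. It expected a low barrier, raised slightly by the substituents. And where should the step end? The forecaster expected a large driving force, since a high-energy dipole would be consumed and two sigma bonds would form. It thought the partly conjugated ring would hold that gain back somewhat.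

Now you need a convention for the numbers: the level is ωB97M-V/def2-TZVP//B3LYP-D3(BJ)/def2-SVP in the gas phase and the energies are given in electronic energy, unless something else is named; a barrier is counted from the separated molecules. Start with the bare electronic energy. The calculation finds a barrier in electronic energy above the separated molecules at ωB97M-V/def2-TZVP//B3LYP-D3(BJ)/def2-SVP in the gas phase that comes to 10.4 kcal/mol. The blind forecast of 8.0 kcal/mol for the barrier in electronic energy above the separated molecules at ωB97M-V/def2-TZVP//B3LYP-D3(BJ)/def2-SVP in the gas phase was 2.4 kcal/mol too low.

Now walk through the kinds of energy. Next on the ladder stands a barrier in electronic energy with zero-point energy above the separated molecules at ωB97M-V/def2-TZVP//B3LYP-D3(BJ)/def2-SVP in the gas phase that comes to 11.1 kcal/mol. Enthalpy brings a barrier in enthalpy above the separated molecules at ωB97M-V/def2-TZVP//B3LYP-D3(BJ)/def2-SVP in the gas phase that comes to 10.8 kcal/mol.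

What is the free energy of activation? It is the gap between the transition state and the reactants that enters the rate constant of the step. Here the climb comes out as a barrier in free energy (harmonic, 1 atm) above the separated molecules at ωB97M-V/def2-TZVP//B3LYP-D3(BJ)/def2-SVP in the gas phase that comes to 23.2 kcal/mol. Change the treatment of the low modes and you read a barrier in free energy (low modes after Grimme, 1 atm) above the separated molecules at ωB97M-V/def2-TZVP//B3LYP-D3(BJ)/def2-SVP in the gas phase that comes to 23.8 kcal/mol. The standard state comes last, and the harmonic treatment gives a barrier in free energy (harmonic, 1 M) above the separated molecules at ωB97M-V/def2-TZVP//B3LYP-D3(BJ)/def2-SVP in the gas phase that comes to 21.3 kcal/mol. With the low modes after Grimme, you read a barrier in free energy (low modes after Grimme, 1 M) above the separated molecules at ωB97M-V/def2-TZVP//B3LYP-D3(BJ)/def2-SVP in the gas phase that comes to 21.9 kcal/mol.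

From where do you count? Every barrier so far starts at the separated molecules. The two partners also form a complex, and from that minimum you read a barrier in electronic energy above the complex of the two partners at ωB97M-V/def2-TZVP//B3LYP-D3(BJ)/def2-SVP in the gas phase that comes to 14.3 kcal/mol. In free energy, the same zero gives a barrier in free energy (harmonic, 1 M) above the complex of the two partners at ωB97M-V/def2-TZVP//B3LYP-D3(BJ)/def2-SVP in the gas phase that comes to 16.3 kcal/mol. Counted from the complex of the two partners the barrier in electronic energy at B3LYP-D3(BJ)/def2-SVP in the gas phase is 5.1 kcal/mol higher than counted from the separated molecules. Keep basis-set superposition in mind: with a double-zeta basis, partners that sit close use each other's basis functions, so the complex and the saddle point both come out a few kcal/mol too low relative to the separated molecules.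

Where does the step lead? The path has a -91.3 kcal/mol reaction energy in electronic energy between the minima at the two ends of the path at ωB97M-V/def2-TZVP//B3LYP-D3(BJ)/def2-SVP in the gas phase. The same path has a -85.3 kcal/mol reaction energy in electronic energy between the minima at the two ends of the path at B3LYP-D3(BJ)/def2-SVP in the gas phase. The two sides have a -95.2 kcal/mol reaction energy in electronic energy between the separate, relaxed molecules of the two sides at ωB97M-V/def2-TZVP//B3LYP-D3(BJ)/def2-SVP in the gas phase. The blind forecast of -65.0 kcal/mol for the reaction energy in electronic energy between the separate, relaxed molecules of the two sides at ωB97M-V/def2-TZVP//B3LYP-D3(BJ)/def2-SVP in the gas phase was 30.2 kcal/mol too high.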